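Look at the reactant `N#[C:4][CH2:1][CH2:7][CH:2]=O` before anything else. It is a chain of four carbons: the cyano carbon C4, the methylene C1, the methylene C7 and the aldehyde carbon C2. C4 carries a triply bonded nitrogen, C2 carries a doubly bonded oxygen and one hydrogen, and the two methylene groups sit between them.

Now look at the products, `[CH2:1]=[CH2:7]` and `N#[C:4][CH:2]=O`. What has to change? C1-C4 breaks, and C7-C2 breaks, so both end groups leave the two-carbon middle. C2-C4 forms, which joins the cyano carbon directly to the aldehyde carbon. C7-C1 rises to a double bond. Count the reacting atoms: C4, C1, C7 and C2 form a ring of four at the saddle point.

That leaves you with several questions. How long are the three forming and breaking bonds at the saddle point? Do the two breaking bonds stand at equal lengths there?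

On the geometry, the calculation gives 1.82 Å for C2-C4 and 1.79 Å for C7-C2 and 2.12 Å for C1-C4 at the transition state. You see two different breaking bonds in one picture.

How far has each bond changed? You need a definition for that: by bond order is meant the Wiberg bond order in the IAO basis, by charge the IAO charge, at B3LYP-D3(BJ)/def2-SVP on the data set's geometries. With that in hand, the calculation finds that C1-C4 stands at 72% of its change in bond order at the transition state, while C7-C2 stands at 39% of its change in bond order. Where does the new bond stand? The calculation finds that C2-C4 stands at 55% of its change in bond order. For the two breaking bonds, C1-C4 is further along than C7-C2 at the transition state. What about the bond between the methylene carbons? The calculation gives a bond order of 1.29 for C7-C1 at the transition state.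

Does the saddle point look like the reactant or like the products? The calculation finds that the three forming and breaking bonds have made 55% of their change in bond order on average at the transition state, and the transition state is central.

With C1-C4 and C7-C2 so unlike, you can ask where the charge sits on the two methylene carbons. The calculation gives C7 with a charge of -0.32 e at the transition state and C1 with a charge of -0.12 e.

Only now do you turn to energies, and you need the convention: barriers are counted from the reactant as the data set optimised it on its own; unless something else is named they are given in electronic energy, in the gas phase, at B3LYP-D3/TZVP. Bond orders and charges are ours, at B3LYP-D3(BJ)/def2-SVP on the geometries of the RGD1 data set; the energies are that set's own, at B3LYP-D3/TZVP; the set assigned the saddle point to this reaction with a trained classifier, and it reports no path followed from it at a DFT level.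

How high is the climb? The calculation gives an 85.2 kcal/mol barrier in electronic energy at B3LYP-D3/TZVP in the gas phase (above the reactant as the data set optimised it on its own). How do the two sides compare? The calculation gives a reaction energy in electronic energy at B3LYP-D3/TZVP in the gas phase (between the molecules of the two sides, each as the data set optimised it on its own) that comes to 36.2 kcal/mol. And the way back, with ethene and the acyl cyanide as the two partners? The calculation gives a reverse barrier in electronic energy at B3LYP-D3/TZVP in the gas phase (above the separate products, each as the data set optimised it on its own) that comes to 48.9 kcal/mol.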